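I start from the drawing: `O=CC/[C:8]([CH2:4]C=O)=[O+:7]/[O-:5]>>O=CC/[C:8](=[CH:4]\C=O)[O:7][OH:5]`.

The forecaster reasoned that the end oxygen O5 would reach back and take H4 from C4. I check the drawing myself. C4 bears H4 and a formyl group, and it is bonded to C8. C8 carries a second chain and is double-bonded to O7, which has a positive formal charge. O7 is joined to O5, which has a negative formal charge. No bond of the chain on C8 changes in the drawing. On the right, the former H4 sits on O5. H4-O5 forms. H4-C4 breaks. C4-C8 rises to a double bond. C8-O7 drops to a single bond.

As drawn, from left to right, this step is a 1,4-shift of a hydrogen from the syn alkyl group of a carbonyl oxide to its end oxygen.

Now I follow the forecast. The forecaster pictured a single hydrogen in flight, with breaking and forming concerted. It expected the formyl group on C4 to make H4 easier to remove. The forecaster reasoned that negative character developing on C4 would spread onto that carbonyl oxygen. It argued that conjugation in the product would already be switching on at the transition state. Both effects should push the barrier below that of an unactivated alkyl-substituted carbonyl oxide. The forecaster assumed that the cyclic constraint and a lost torsional freedom would add an entropy cost.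

The geometry comes next in the forecast. The forecaster reasoned that the moving hydrogen would stand close to midway between carbon and oxygen. It thought that H4-C4 would be stretched and that H4-O5 would be still unformed. The forecaster expected the carbon-carbon and carbon-oxygen framework to change only partway. It concluded that the transition state would be central.

I turn to the calculation and take each item in turn. What follows is free energy (low modes after Grimme, 1 M) at ωB97M-V/def2-TZVP on geometries from B3LYP-D3(BJ)/def2-SVP in the gas phase wherever nothing else is named, with each barrier counted from the minimum at the reactant end of the path. This step faces an 8.8 kcal/mol barrier in free energy (low modes after Grimme, 1 M) above the minimum at the reactant end of the path at ωB97M-V/def2-TZVP//B3LYP-D3(BJ)/def2-SVP in the gas phase. The blind forecast of 16.0 kcal/mol for the barrier in free energy (low modes after Grimme, 1 M) above the minimum at the reactant end of the path at ωB97M-V/def2-TZVP//B3LYP-D3(BJ)/def2-SVP in the gas phase lies 7.2 kcal/mol over the calculated value. Across the whole step I get a reaction energy of -25.4 kcal/mol in free energy (low modes after Grimme, 1 M) between the minima at the two ends of the path at ωB97M-V/def2-TZVP//B3LYP-D3(BJ)/def2-SVP in the gas phase.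

Now the breaking bond. The reactant has H4-C4 measuring 1.11 Å at the reactant end of the path. The optimised structure of the saddle point has H4-C4 measuring 1.32 Å at the transition state. The forecast of 1.32 Å for H4-C4 is exactly the calculated value and counts as a hit.

Now the forming bond. The same saddle point has H4-O5 measuring 1.39 Å. The forecast of 1.26 Å for H4-O5 is 0.13 Å shorter than the calculated value. I also note H4-O5 measuring 0.97 Å at the product end of the path.

The look of the transition state remains. Bond orders are Wiberg bond orders in the IAO basis and charges are IAO charges, at B3LYP-D3(BJ)/def2-SVP. How far has each changing bond come? H4-O5 stands at 38% of its change in bond order at the transition state, and H4-C4 stands at 40% of its change in bond order. The framework shows a C4-C8 bond order of 1.19 and a C8-O7 bond order of 1.40. On average the two forming and breaking bonds stand at 39% of their change in bond order. The blind forecast that the transition state would be central does not hold: the transition state is early.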